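`[H]/N=C/[N:4]([CH:5]=[O:2])[CH3:8]`

Three groups sit on N4 in the drawn reaction `[H]/N=C/[N:4]([CH:5]=[O:2])[CH3:8]>>[H]/N=C/[N:4]=[CH:5]/[O:2][CH3:8]`: the methyl group of C8, the formyl group of C5 and O2, and an iminomethyl group, whose carbon bears one hydrogen and whose terminal nitrogen bears another. What changes in this step is this: a carbon-oxygen bond forms, a carbon-nitrogen bond breaks, a carbon-nitrogen single bond becomes a double bond and a carbon-oxygen double bond becomes a single bond; the class of this step holds steps that start from one molecule, taken from two public data sets and computed anew, that share one pattern of such changes with it. In the steps of one class the same bonds change and the same ones share an atom; the members have at most 10 non-hydrogen atoms.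

What is the reactant at its reacting atoms? It is one open-chain molecule, and N4 is a tertiary nitrogen bearing three carbons. C5 bears one hydrogen beside N4 and O2. O2 is a carbonyl oxygen bound to C5 alone, and C8 bears three hydrogens beside N4.

Which bonds change between these atoms? The methyl group passes from N4 to O2, two atoms that are both bound to C5: C8-N4 breaks and C8-O2 forms. Between the same atoms, N4-C5 rises to a double bond and C5-O2 drops to a single bond. At the saddle point the reacting atoms C8, N4, C5 and O2 form a ring of four atoms.

What is new in the product `[H]/N=C/[N:4]=[CH:5]/[O:2][CH3:8]`? O2 now links C5 and C8 as the oxygen of a methoxy group. N4 bears two carbons, the iminomethyl carbon and C5, and C5 bears its hydrogen and that methoxy oxygen.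

Both barriers count from the minimum at the reactant end of the path, at B3LYP-D3(BJ)/def2-SVP, with geometries and harmonic frequencies of that level, as an ideal gas at 298.15 K and 1 atm; in this class one molecule passes through the saddle point. From electronic to Gibbs free energy a barrier adds three changes: zero-point energy, thermal enthalpy, and entropy times minus the temperature. In electronic energy the barrier is 75.7 kcal/mol, in free energy 72.5 kcal/mol: this step's correction comes to -3.2 kcal/mol. The entropy term alone comes to -0.6 kcal/mol: a single molecule keeps its translation and nearly all its rotation on the way to the saddle point. Four in five of 111 counted steps of the class show a correction from -3.1 kcal/mol to -1.1 kcal/mol, median -2.3 kcal/mol; this step's correction lies under that range. On a further step of the class take 2.3 kcal/mol off the electronic barrier and keep a margin of 1.2 kcal/mol: that held in at least four of five counted steps. Applied here the rule yields 73.4 kcal/mol, the calculation 72.5 kcal/mol; that leaves 0.9 kcal/mol, which is inside the margin; the margin is the greater distance from the median to an end of the range, so a step past the end nearer the median may still fall inside it.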